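On seeing `c1(cccc(C#C)c1)/N=C/c1[c:7]([O-:3])c([N+]([O-])=O)ccc1.C[CH2:8][Br:6]>>c1c([N+](=O)[O-])[c:7](c(cc1)/C=N/c1cccc(c1)C#C)[O:3][CH2:8]C.[Br-:6]` the forecaster thought that the anionic oxygen O3 would be a poor nucleophile. The change drawn is an SN2 attack on an alkyl halide by an aryloxide. The forecaster reasoned that the charge on O3 would be spread into the ring and onto the nitro group. It reasoned that the imine would accept charge as well. Pulling that charge back at the transition state should raise the barrier above that of a simple phenoxide. The forecaster argued that the two ortho groups would add a little to that cost. It thought the methyl group on C8 would add a little too. The driving force should be modest, with a stabilized phenoxide exchanged for a bare bromide. The forecaster concluded that the transition state would be fairly central. C8-Br6 should be stretched there, and O3-C8 should stand well above its final length.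

A sceptic reads the drawing again before accepting any figure. In the reactants O3 sits on the ring carbon C7, and C8 carries Br6 and a methyl group. One bond forms, O3-C8, and one breaks, C8-Br6. In the products the ethyl group sits on O3 and bromide is a separate ion.

Where do the figures come from? The source of the energies and structures is a neural network potential named OrbMol v2. Gas-phase free energy (298 K, 1 atm, Grimme's treatment of low modes) is meant, counted from the complex of the two partners, except where stated.

What has to be known first? The height of the barrier. The calculation arrives at a barrier that comes to 23.0 kcal/mol. The blind forecast of 21.0 kcal/mol for the barrier lies 2.0 kcal/mol under the calculated value. The barrier rests on a single starting conformer.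

Next comes the geometry at the reacting carbon: how straight is the line through it? The transition state shows an angle O3-C8-Br6 of 164° at the saddle point.

How far have the bonds changed there? That question needs a yardstick. Bond orders (Wiberg) and charges stem from GFN2-xTB. The saddle point shows O3-C8 with a bond order of 0.36 in the transition structure beside C8-Br6 with a bond order of 0.45. What of the bond between the ring and the oxygen? The transition state carries C7-O3 with a bond order of 1.36.

Lengths are the second yardstick. What does the breaking bond measure on the reactant side? The structure there has C8-Br6 of length 1.97 Å at the path's start. And at the saddle point? There the computed structure shows C8-Br6 at 2.56 Å at the saddle point. The forecast of 2.43 Å for C8-Br6 is 0.13 Å shorter than the calculated value.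

The forming bond remains. The product has an O3-C8 distance of 1.46 Å at the product end of the path. The saddle point has O3-C8 of length 1.95 Å at the saddle point, and the forecast of 1.97 Å for O3-C8 is 0.02 Å longer than the calculated value. The potential approximates ωB97M-V/def2-TZVPD.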